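What would a reader with only the drawn structures think on meeting `[H]/N=[c:4]1/[n:7][cH:6][nH][n:5]1C>>C[N:5]1N[CH:6]1[N:7]=[C:4]=N`? The forecaster thought of a ring contraction by a shift of the methyl-bearing nitrogen. Set the two drawings side by side. In the reactant `[H]/N=[c:4]1/[n:7][cH:6][nH][n:5]1C`, N5 stands in a ring of five atoms and is bonded to C4. In the product `C[N:5]1N[CH:6]1[N:7]=[C:4]=N`, N5 stands in a ring of three atoms and is bonded to C6. Between the two drawings N5-C6 forms and N5-C4 breaks. The reacting atoms N5, C4, N7 and C6 make a ring of four at the saddle point.

What has to be known to guess a barrier? The forecaster reasoned that the reactant enjoys delocalisation over its whole ring. It reasoned that the product gives this up for a three-membered ring with two neighbouring nitrogen lone pairs. The forecaster argued that the cumulated chain would have to emerge from a bent ring angle. The forecaster judged that the methyl group and the ring nitrogen that bears hydrogen could offer no help. A very high barrier was therefore expected.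

What has to be known to guess the geometry? The forecaster assumed that the product would sit high above the reactant, so that the transition state should look like the product. N5-C4 was expected to be largely gone at the saddle point, and N5-C6 was expected to be closing but still stretched.

Now the geometry. The calculation gives lengths of 1.63 Å for N5-C6 and 1.62 Å for N5-C4 at the transition state. How far has each bond come? A scale is needed for that: the charges are IAO charges and the bond orders are of Wiberg's kind, in the IAO basis, at B3LYP-D3(BJ)/def2-SVP on the data set's geometries. On that scale the calculation gives an N5-C6 bond order of 0.63 at the transition state and an N5-C4 bond order of 0.72. As shares of the change: N5-C6 has made 64% of its change in bond order, and N5-C4 has made 31% of its change in bond order. For the pair, on average the two forming and breaking bonds stand at 48% of their change in bond order.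

How high is the climb? A convention is needed: what follows is electronic energy at B3LYP-D3/TZVP in the gas phase wherever nothing else is named, with each barrier counted from the reactant as the data set optimised it on its own. The energies are the RGD1 data set's own, at B3LYP-D3/TZVP; the set assigned the saddle point to this reaction with a trained classifier and reports no path followed from it at a DFT level; bond orders and charges are ours, at B3LYP-D3(BJ)/def2-SVP on the data set's geometries. The calculation gives a barrier of 86.9 kcal/mol in electronic energy at B3LYP-D3/TZVP in the gas phase (above the reactant as the data set optimised it on its own). Between the two sides it gives a reaction energy of 35.1 kcal/mol in electronic energy at B3LYP-D3/TZVP in the gas phase (between the molecules of the two sides, each as the data set optimised it on its own). For the way back it gives a reverse barrier of 51.8 kcal/mol in electronic energy at B3LYP-D3/TZVP in the gas phase (above the product as the data set optimised it on its own).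

Then the verdicts, item by item. On the height: the blind forecast of 70.0 kcal/mol for the barrier in electronic energy at B3LYP-D3/TZVP in the gas phase (above the reactant as the data set optimised it on its own) came out 16.9 kcal/mol too low. On the new bond: the blind forecast of 1.85 Å for N5-C6 at the transition state came out 0.22 Å too long. On the bond that is given up: the forecast of 2.05 Å for N5-C4 came out 0.43 Å too long. On where the saddle point stands between the two sides: the blind forecast that the transition state would be late does not hold: this is a central transition state.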